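Bonds to make and break, read off `N#Cc1cccc(/[CH:4]=[CH:8]/[CH2:3][SiH3:6])c1>>N#Cc1cccc([C@@H:4]([CH:8]=[CH2:3])[SiH3:6])c1`: Si6-C4 forms and Si6-C3 breaks. The step drawn here, read from left to right, is a 1,3-silyl shift of an allylsilane.

The reactant `N#Cc1cccc(/[CH:4]=[CH:8]/[CH2:3][SiH3:6])c1` is one neutral molecule, a benzene ring carrying two substituents meta to each other: the cyano group and a chain of three carbons ending in silicon. Reading the chain outward from the ring, C4 is bonded directly to a ring carbon and carries one hydrogen, C8 carries one hydrogen, C3 is a methylene carbon, and Si6 stands at the end of the chain and bears three hydrogens. C4 and C8 share the double bond, drawn trans, with the ring on C4 and C3 on C8. C3 and C8 are joined by a single bond as drawn, and so are Si6 and C3. C4 and Si6 have no bond between them in the reactant: C8 and C3 lie between them along the chain.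

Besides the two silicon-carbon bonds, C3-C8 rises to a double bond and C8-C4 drops to a single bond. The cyano group, the ring and the three hydrogens on Si6 stay as drawn, and every carbon of the chain keeps its hydrogens.

The product `[CH2:3]=[CH:8][C@@H:4]([SiH3:6])c1cccc(C#N)c1` has the silyl group on C4, which now bears the ring, its hydrogen, Si6 and C8, and is drawn as a stereocentre with a defined configuration. C8 and C3 make up a terminal vinyl group, with C3 as its methylene end.

Both barriers are electronic energies in the gas phase, counted from the reactant at its lowest located minimum, on geometries from B3LYP-D3(BJ)/def2-SVP. At B3LYP-D3(BJ)/def2-SVP this step's barrier is 47.6 kcal/mol, at ωB97M-V/def2-TZVP 46.9 kcal/mol: a move by -0.7 kcal/mol. Among the 135 steps of its class computed alike the median move is -1.4 kcal/mol; between -2.7 kcal/mol and 0.0 kcal/mol lie eight of ten: this step lies inside that span. The barrier at B3LYP-D3(BJ)/def2-SVP with the class's median added came within 1.4 kcal/mol of the barrier at ωB97M-V/def2-TZVP in eight of ten or more of these steps: allow for as much on a next step of the class. For this step too the sum came within the allowance: 46.2 kcal/mol, 0.7 kcal/mol from its barrier at ωB97M-V/def2-TZVP; without the median added the miss is 0.7 kcal/mol; this step is itself among the 135 steps counted.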